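On seeing `C[OH:9]` beside `[H]/N=[CH:7]\[CH:6]=N\[H]`, the forecaster thought of a swap of two single bonds around a small cycle. The drawn structures fix what has to happen. O9-H9 breaks and C7-C6 breaks, while H9-C7 forms and O9-C6 forms, and the products are `[H]/N=C/OC` and `C=N`. At the saddle point the reacting atoms close a ring of four atoms.

The forecaster reasoned that a cycle of this size would be an awkward arrangement for the orbitals involved. It reasoned that the hydrogen would have to cross the breaking carbon-carbon bond while the oxygen swings onto C6. The two imine groups were expected to offer only limited help, since the forecaster judged that cleaving the bond between them would release no stabilised fragment along the way. From this the forecaster concluded that the barrier should be high. On the energy balance the forecaster argued that the bonds given up and the bonds won would roughly cancel, so that nothing should pull the transition state toward either end. It therefore expected bond making and bond breaking to stand at a like stage, which in the forecaster's view would make the transition state a central one. For the geometry the forecaster pictured a stretched carbon-carbon bond, and it expected the new carbon-oxygen bond to be still long.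

For naming the two molecules, partner A is `C[OH:9]`, which bears H9 and O9, and partner B is `[H]/N=[CH:7]\[CH:6]=N\[H]`, which bears C6 and C7. The geometry of the saddle point comes before any energy. The carbon-carbon bond starts with C7-C6 measuring 1.50 Å at the reactant end of the path, and the optimised saddle point has C7-C6 measuring 2.09 Å at the transition state. The forecast of 2.05 Å for C7-C6 was 0.04 Å too short, which counts as a hit. The contact between oxygen and carbon is the next item: the same structure shows O9-C6 measuring 1.64 Å, against O9-C6 measuring 1.33 Å at the product end of the path. On this distance, the blind forecast of 1.95 Å for O9-C6 at the transition state was 0.31 Å too long. The hydrogen in transit is described by O9-H9 measuring 1.12 Å and H9-C7 measuring 1.52 Å. The structure carries a single imaginary frequency of 1403i cm-1, and of the stretching of the four forming and breaking bonds in the imaginary mode, H9-C7 makes up 61%.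

How far each bond has come needs a definition: the bond orders are of Wiberg's kind, in the IAO basis and the charges are IAO charges, at B3LYP-D3(BJ)/def2-SVP. Of the two breaking bonds, C7-C6 stands at 63% of its change in bond order at the transition state, and O9-H9 stands at 42% of its change in bond order. Of the two forming bonds, O9-C6 stands at 56% of its change in bond order, and H9-C7 stands at 29% of its change in bond order. Over the whole set, on average the four forming and breaking bonds stand at 48% of their change in bond order. As to the place of the saddle point along the reaction, the blind forecast that the transition state would be central holds: this is a central transition state.

Electron density moves between the molecules as well: partner A has given up 0.20 e of charge at the transition state. On C7 the calculation assigns 0.03 e on C7 at the reactant end of the path and -0.21 e on C7 at the transition state.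

There remains the energy, and its convention has to be stated: barriers are counted from the separated molecules; unless something else is named they are given in electronic energy, in the gas phase, at ωB97M-V/def2-TZVP//B3LYP-D3(BJ)/def2-SVP. A decomposition of the climb at the saddle point is available, and in it the electronic distortion energy of partner A at B3LYP-D3(BJ)/def2-SVP in the gas phase, 13.4 kcal/mol, is smaller than that of partner B, 69.4 kcal/mol. Set against these two costs is an electronic interaction energy of -10.8 kcal/mol between the two distorted partners at the transition state at B3LYP-D3(BJ)/def2-SVP in the gas phase. The step as a whole has a reaction energy in electronic energy between the separate, relaxed molecules of the two sides at ωB97M-V/def2-TZVP//B3LYP-D3(BJ)/def2-SVP in the gas phase that comes to -5.3 kcal/mol. Counted this way and at this level, the step lies downhill of the rough balance that the forecaster expected. The geometry level itself yields a 72.1 kcal/mol barrier in electronic energy above the separated molecules at B3LYP-D3(BJ)/def2-SVP in the gas phase. A second functional on the same structures returns a 78.4 kcal/mol barrier in electronic energy above the separated molecules at M06-2X/def2-TZVP//B3LYP-D3(BJ)/def2-SVP in the gas phase. The reference value of this discussion is a 78.7 kcal/mol barrier in electronic energy above the separated molecules at ωB97M-V/def2-TZVP//B3LYP-D3(BJ)/def2-SVP in the gas phase. The blind forecast of 62.0 kcal/mol for the barrier in electronic energy above the separated molecules at ωB97M-V/def2-TZVP//B3LYP-D3(BJ)/def2-SVP in the gas phase was 16.7 kcal/mol too low.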